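Which groups sit on and next to the reacting atoms? Drawn with labels, the step is `CC(=O)OC[C:8](=O)[O:7]/[CH:1]=[CH:4]\[CH:2]=[N:6]\C>>CC(=O)OC[C:8](=O)[N:6](C)/[CH:2]=[CH:4]\[CH:1]=[O:7]`. The step drawn here, read from left to right, is a 1,5-shift of an acyl group from oxygen to nitrogen.

What stands at the oxygen end of the reactant? O7 is an ester oxygen, singly bonded to the carbonyl carbon C8 and to the vinyl carbon C1. C8 bears a carbonyl oxygen and a methylene group, and that methylene group carries an acetoxy group. C1 bears one hydrogen and is double-bonded to C4.

What stands at the nitrogen end? C4 bears one hydrogen and is joined by a single bond to C2. C2 bears one hydrogen and is double-bonded to N6. N6 carries a methyl group and no hydrogen. Across the C4-C1 double bond, O7 and C2 stand cis as drawn.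

Which bonds are made and lost? One bond forms and one breaks: N6-C8 forms and O7-C8 breaks, so the acyl group passes from O7 to N6. C8 keeps its carbonyl oxygen and its methylene group.

What changes in the chain of five atoms from O7 to N6? C1-O7 rises to a double bond, and C4-C1 drops to a single bond. C2-C4 rises to a double bond, and N6-C2 drops to a single bond. The hydrogens on C1, C4 and C2 stay in place.

What is new in the product `CC(=O)OC[C:8](=O)[N:6](C)/[CH:2]=[CH:4]\[CH:1]=[O:7]`? N6 is now an amide nitrogen, bearing the acyl group, the methyl group and C2. C1 is now an aldehyde carbon, with O7 as its carbonyl oxygen.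

Barriers from the reactant at its lowest located minimum, in electronic energy, in the gas phase, on geometries optimised at B3LYP-D3(BJ)/def2-SVP. 10.6 kcal/mol at B3LYP-D3(BJ)/def2-SVP, 13.8 kcal/mol at B3LYP-D3(BJ)/def2-TZVP: this step's barrier moves by +3.2 kcal/mol between the two. Its class, 106 steps computed alike, has a median of +2.0 kcal/mol for that change, with eight of ten from +0.8 kcal/mol to +2.5 kcal/mol: this step lies over the upper end of that span. The barrier at B3LYP-D3(BJ)/def2-SVP with the class's median added came within 1.2 kcal/mol of the barrier at B3LYP-D3(BJ)/def2-TZVP in eight of ten or more of these steps: allow for as much on a next step of the class. For this step the sum is 12.6 kcal/mol and the barrier at B3LYP-D3(BJ)/def2-TZVP 13.8 kcal/mol: 1.2 kcal/mol apart, within the allowance; the allowance is the longer of the span's two sides, so a step beyond the span's nearer end can still lie within the allowance; taken as it is, the barrier at B3LYP-D3(BJ)/def2-SVP misses that at B3LYP-D3(BJ)/def2-TZVP by 3.2 kcal/mol; this step is itself among the 106 steps counted.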